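Here is the step, and you begin with what is drawn on and next to its reacting atoms: `[CH2:7]=[N+:5]=[N-:2].CC/[CH:6]=[CH:9]/C=O>>CC[C@@H:6]1[N:2]=[N:5][CH2:7][C@H:9]1C=O`. The step drawn here, read from left to right, is a 1,3-dipolar cycloaddition of a diazo compound to an alkene.

What is the diazo compound here? It is diazomethane, a chain of three atoms, C7, N5 and N2, with two hydrogens on C7 and no other group anywhere on the chain. Where are the formal charges? N5 carries the plus, and N2 carries the minus.

Now look at the alkene. Its double bond runs between C6 and C9, and each of these carbons has one hydrogen. C6 bears an ethyl group. C9 bears a formyl group, so the aldehyde sits directly on a reacting atom. The ethyl and formyl groups are drawn trans across the double bond.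

Which atom meets which? The labels tell you. C7, the carbon of the diazo chain, meets C9, the alkene carbon with the formyl group. N2, the terminal nitrogen, meets C6, the alkene carbon with the ethyl group. So C7-C9 forms and N2-C6 forms, and these are the two new bonds of the step. What gives way in the drawing? C7-N5 drops to a single bond, and C9-C6 drops to a single bond. The ethyl and formyl groups stay on their carbons, and no bond inside either group changes.

What is new in the product? A ring closes through C6, N2, N5, C7 and C9, with a double bond drawn between N2 and N5 and no formal charge left on either nitrogen. C6 and C9 are both drawn as stereocentres, each still holding its hydrogen and its group.

Both barriers count from the separated molecules, at B3LYP-D3(BJ)/def2-SVP, with geometries and harmonic frequencies of that level, as ideal gases at 298.15 K and 1 atm each; in this class two molecules meet at the saddle point. A Gibbs free energy of activation adds to the electronic barrier the changes in zero-point energy, thermal enthalpy and, times minus the temperature, entropy. This reaction's barrier: 11.8 kcal/mol in electronic energy, 25.1 kcal/mol in free energy; the correction is +13.3 kcal/mol. The entropy term alone comes to +12.3 kcal/mol: at the saddle point two molecules move as one unit, and free motion has turned into vibration. 641 reactions of the class are counted: their median correction is +14.4 kcal/mol, and four of five run from +13.4 kcal/mol to +15.5 kcal/mol; here it lies under that range. Among these reactions a correction of +14.4 kcal/mol brought the electronic barrier to the one in free energy, within a margin of 1.1 kcal/mol, in at least four cases in five. 11.8 kcal/mol plus 14.4 kcal/mol makes 26.2 kcal/mol; computed: 25.1 kcal/mol; the gap, 1.1 kcal/mol, lies inside the margin; the margin is the longer of that range's two sides from the median, so a reaction beyond the end nearer the median can still lie inside it.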